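Notes to self, drawing first. On the left, `C[N-:3][N+:5]#[C:1]C(F)(F)F` has a methyl group on N3 and a trifluoromethyl group on C1, with N5 between them; its partner `N#CC[N:7]=[CH2:8]` has a cyanomethyl group on N7, and C8 is a methylene end with two hydrogens. On the right stands one molecule, `C[N:3]1[N:5]=[C:1](C(F)(F)F)[N:7](CC#N)[CH2:8]1`. As drawn, from left to right, this step is a 1,3-dipolar cycloaddition of a nitrile imine to an imine.

The nitrile imine is an open chain of N3, N5 and C1, drawn with a formal negative charge on N3, a formal positive charge on N5 and a triple bond between N5 and C1. The imine contributes its double bond between N7 and C8. The product has no formal charges and holds a five-membered ring, running N3, N5, C1, N7, C8. Two bonds form: C1-N7 links the carbon bearing the trifluoromethyl group to the imine nitrogen, and N3-C8 links the methyl-bearing nitrogen to the methylene end. C1-N5 drops to a double bond, and N7-C8 drops to a single bond. No pair of atoms comes apart entirely. C1 has two neighbours on the left and three on the right. N7 ends with single bonds to C1, C8 and the cyanomethyl carbon.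

A reaction energy is the difference between the separate, relaxed molecules of the two sides; the geometries come from B3LYP-D3(BJ)/def2-SVP and stay the same at both levels; the energies are electronic, in the gas phase. At M06-2X/def2-TZVP this step's reaction energy is -63.7 kcal/mol; at ωB97M-V/def2-TZVP it is -66.1 kcal/mol; that is a shift of -2.4 kcal/mol. For this class (49 counted steps), shifts run from -3.2 kcal/mol to -1.9 kcal/mol in eight cases of ten, with a median of -2.6 kcal/mol; this step, one of those counted, lies inside that span. With a further step of this class in hand, the estimate of the reaction energy at ωB97M-V/def2-TZVP is the value at M06-2X/def2-TZVP less 2.6 kcal/mol, with a margin of 0.7 kcal/mol, that span's farthest reach from its median; the margin is on the shift between the two levels alone, not on how accurate either level is. Applied to this step, the rule turns -63.7 kcal/mol into -66.3 kcal/mol (less 2.6 kcal/mol); the calculation at ωB97M-V/def2-TZVP has -66.1 kcal/mol, a gap of 0.2 kcal/mol, inside the margin.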